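As drawn, `COC(=O)[C:7](C#N)=[N+:8]=[N-:1].C[C:2]#[C:4]Br>>COC(=O)[C@:7]1(C#N)[N:8]=[N:1][C:4](Br)=[C:2]1C` has a methyl ester group and a cyano group on C7, the diazo carbon of `COC(=O)[C:7](C#N)=[N+:8]=[N-:1]`, while the alkyne `C[C:2]#[C:4]Br` bears a methyl group on C2 and a bromine atom on C4. As drawn, from left to right, this step is a 1,3-dipolar cycloaddition of a diazo compound to an alkyne. On the left stand two open-chain molecules. In the diazo compound, C7 is doubly bonded to N8 and N8 is doubly bonded to the terminal N1, with a formal positive charge on N8 and a formal negative charge on N1. In the alkyne, a triple bond joins C2 and C4. On the right stands one molecule, `COC(=O)[C@:7]1(C#N)[N:8]=[N:1][C:4](Br)=[C:2]1C`, a five-membered ring of C7, N8, N1, C4 and C2 with no formal charges. The new bonds are C7-C2 and N1-C4, and no bond between two atoms is gone. C7-N8 is a single bond in the ring, and C2-C4 is a double bond. C7 has four different neighbours in the ring product, namely the ester carbon, the cyano carbon, N8 and C2, and it is drawn with one configuration. Both levels are run on one set of geometries, from B3LYP-D3(BJ)/def2-SVP; reaction energies are differences between the separate, relaxed molecules of the two sides; the comparison is of electronic energies in the gas phase. The reaction energy of this step is -43.1 kcal/mol at B3LYP-D3(BJ)/def2-SVP, -38.7 kcal/mol at B3LYP-D3(BJ)/def2-TZVP: the reaction energy shifts by +4.4 kcal/mol. Within the class, over 479 counted steps, the shift has its median at +5.4 kcal/mol; +4.5 kcal/mol to +7.5 kcal/mol holds eight of ten; this step is among those counted and lies under that span. As to a further step of the class, add 5.4 kcal/mol to the value at B3LYP-D3(BJ)/def2-SVP, and the result estimates its reaction energy at B3LYP-D3(BJ)/def2-TZVP; the margin is 2.1 kcal/mol, that span's farthest reach from its median; what the margin covers is the shift's spread among the counted steps, not the error of either level. On this step: -43.1 kcal/mol plus 5.4 kcal/mol gives -37.7 kcal/mol; at B3LYP-D3(BJ)/def2-TZVP the calculation gives -38.7 kcal/mol; the difference, 1.0 kcal/mol, is inside the margin; a step beyond the span's end nearer the median can still lie inside the margin, which is the span's longer side.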